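Read the bonds to be made and broken off the labelled atoms of the reaction as drawn: `[cH:2]1[cH:3][cH:1][n:5][n:7][cH:8]1.C[Se][CH:6]=[CH2:9]>>C[Se][C@H:6]1[C@H:8]2[CH:2]=[CH:3][C@H:1]([N:5]=[N:7]2)[CH2:9]1`. The step drawn here, read from left to right, is a Diels-Alder reaction of an azine with an alkene or allene. The bonds to make are C1-C9 and C8-C6, and the drawing has no bond to break outright. On the left stand two molecules. One is pyridazine, a six-membered ring with two neighbouring nitrogens, N5 and N7. C1 and C8 are the ring carbons bonded to those nitrogens, each carrying one hydrogen, and the drawing makes them equivalent. The other molecule is methyl vinyl selenide, with its alkene between C6 and C9. C6 carries the methylseleno group and one hydrogen, and C9 is a methylene end. On the right stands one molecule, a bicyclic compound built from six-membered rings, with C1 and C8 as its bridgeheads. The carbon bearing selenium is now bonded to C8, the bridgehead attached to N7, and the methylene carbon to C1, the bridgehead attached to N5. C9-C6 drops to a single bond. In the former pyridazine ring, C1-N5, N7-C8, C3-C1 and C2-C8 each drop to a single bond. N5-N7 rises to a double bond, and C2-C3 rises to a double bond. C1, C6 and C8 are stereocentres in the product. A reaction energy here is the product side's energy less the reactant side's, taken between the separate, relaxed molecules of the two sides; geometries, harmonic frequencies and energies are all computed at B3LYP-D3(BJ)/def2-SVP in the gas phase; the class is one in which two molecules become one; each species counts as an ideal gas at 1 atm, 298.15 K. The correction of this step is +16.4 kcal/mol: its reaction energy is -7.8 kcal/mol in electronic energy and 8.6 kcal/mol in free energy. Two molecules end as one, so free motion has turned into vibration: the entropy term alone comes to +13.6 kcal/mol; the remaining +2.8 kcal/mol of the correction comes from zero-point energy and thermal enthalpy. Leaving the class aside and counting all 22,021 computed steps in which two molecules become one, none larger than 28 non-hydrogen atoms, around a median of +18.1 kcal/mol, four in five of the corrections lie from +16.1 kcal/mol to +19.7 kcal/mol; for a step whose class is not counted, that gives: electronic reaction energy plus 18.1 kcal/mol, margin 2.0 kcal/mol. That margin comes from the classes counted, most of them cycloadditions, and does not hold for every class: many steps that join two molecules add only about 15 kcal/mol. Set apart as this class, 586 counted steps show a median correction of +18.7 kcal/mol, with +17.4 kcal/mol to +20.2 kcal/mol for four in five; this step's own correction lies under that range. The reaction energy in free energy of a further step of this class is estimated by its electronic reaction energy plus 18.7 kcal/mol, the margin being 1.5 kcal/mol, that range's farthest reach from its median; it is the correction's spread that the margin measures: how accurate the reaction energy is at this level is another matter. The coarser rule, worked on this step, gives 10.3 kcal/mol where the calculation has 8.6 kcal/mol: 1.7 kcal/mol apart, inside the coarser rule's margin of 2.0 kcal/mol. Worked with the class's median, -7.8 kcal/mol plus 18.7 kcal/mol comes to 10.9 kcal/mol, 2.3 kcal/mol from the computed 8.6 kcal/mol, outside the class's margin of 1.5 kcal/mol; the nearer estimate is the coarser one.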